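Right, look at the reaction as drawn, and start with what sits around the reacting atoms: `CCOc1ccc2[c:7]([C:5](=[O:2])[O-:3])[n:6][o:4][c:1]2c1>>CCOc1ccc([C:7]#[N:6])[c:1]([O-:4])c1.[C:5](=[O:2])=[O:3]`. On the left, C7 belongs to a five-membered ring and carries the carboxylate group through C5, with the formal negative charge on O3. Next to C7 stands N6, and N6 is bonded to the ring oxygen O4, which sits on C1 of the benzene ring. The ethoxy group stands on that benzene ring and touches none of the labelled atoms. What has to break? Two bonds: C5-C7 and N6-O4. On the right you find carbon dioxide, built from C5, O2 and O3, a cyano group built from C7 and N6, and O4 on C1 with the formal negative charge. The step drawn here, read from left to right, is a Kemp decarboxylation, in which a 1,2-benzisoxazole-3-carboxylate loses carbon dioxide as the N-O bond breaks, drawn as one step.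

What do you ask of such a step? How high is the barrier? Counted from which starting point? And how far does the number move when you change the level of theory or the medium?

Let us fix the terms: unless something else is named, barriers are counted from the reactant at its lowest located minimum and given in electronic energy, in a conductor-like polarizable continuum model of acetonitrile, at ωB97M-V/def2-TZVP//B3LYP-D3(BJ)/ma-def2-SVP (with p functions on hydrogen); the geometries were optimised in that medium too. How high, then? For this step the calculation gives a 27.8 kcal/mol barrier at ωB97M-V/def2-TZVP//B3LYP-D3(BJ)/ma-def2-SVP (with p functions on hydrogen) in a conductor-like polarizable continuum model of acetonitrile, in electronic energy, above the reactant at its lowest located minimum.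

From where is that counted? You have one reacting molecule here, so there are no two partners to separate. The path has its own minimum at the reactant end, and from that point you get a 27.8 kcal/mol barrier at ωB97M-V/def2-TZVP//B3LYP-D3(BJ)/ma-def2-SVP (with p functions on hydrogen) in a conductor-like polarizable continuum model of acetonitrile, in electronic energy, above the minimum at the reactant end of the path.

Now the level of theory. Take the same geometries and swap the method: one set of structures, the saddle point and the minima on both sides as optimised at B3LYP-D3(BJ)/ma-def2-SVP (with p functions on hydrogen), gives a barrier in electronic energy above the reactant at its lowest located minimum in a conductor-like polarizable continuum model of acetonitrile of 20.3 kcal/mol at B3LYP-D3(BJ)/ma-def2-SVP (with p functions on hydrogen), 17.4 kcal/mol at B3LYP-D3(BJ)/def2-TZVP, 26.5 kcal/mol at ωB97X-D/def2-TZVP and 27.8 kcal/mol at ωB97M-V/def2-TZVP.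

And the medium? Going from the gas phase to a conductor-like polarizable continuum model of dichloromethane at B3LYP-D3(BJ)/ma-def2-SVP (with p functions on hydrogen), both on the geometries optimised in a conductor-like polarizable continuum model of acetonitrile, in electronic energy, raises the barrier, counted from the reactant at its lowest located minimum, by 11.4 kcal/mol. Change the continuum, and going from the gas phase to a conductor-like polarizable continuum model of acetonitrile at B3LYP-D3(BJ)/ma-def2-SVP (with p functions on hydrogen), both on the geometries optimised in a conductor-like polarizable continuum model of acetonitrile, in electronic energy, raises the barrier, counted from the reactant at its lowest located minimum, by 12.7 kcal/mol. Change it again, and going from the gas phase to a conductor-like polarizable continuum model of water at B3LYP-D3(BJ)/ma-def2-SVP (with p functions on hydrogen), both on the geometries optimised in a conductor-like polarizable continuum model of acetonitrile, in electronic energy, raises the barrier, counted from the reactant at its lowest located minimum, by 13.0 kcal/mol.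

Where does the step lead? The path ends with a -25.4 kcal/mol reaction energy at ωB97M-V/def2-TZVP//B3LYP-D3(BJ)/ma-def2-SVP (with p functions on hydrogen) in a conductor-like polarizable continuum model of acetonitrile, in electronic energy, between the minima at the two ends of the path. The calculation also has a -23.5 kcal/mol reaction energy at B3LYP-D3(BJ)/ma-def2-SVP (with p functions on hydrogen) in a conductor-like polarizable continuum model of acetonitrile, in electronic energy, between the minima at the two ends of the path.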